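What sits at the reacting atoms? In `C[N:7]=[N+:3]=[N-:9]`, a methyl group sits on N7, N3 carries the formal positive charge, and N9, the end of the nitrogen chain, carries the formal negative charge and bears no group. In `COC(=O)C[C:8]#[CH:4]`, C4 is the end of the alkyne and bears a hydrogen, while C8 bears a methylene group joined to the carbonyl carbon of a methyl ester. The product as drawn is `COC(=O)C[c:8]1[n:9][n:3][n:7](C)[cH:4]1`.

As drawn, from left to right, this step is a 1,3-dipolar cycloaddition of an azide to an alkyne.

Which atoms join? Two bonds form: N7-C4 joins the nitrogen bearing the methyl group to the carbon bearing the hydrogen, and N9-C8 joins the other end of the azide to the carbon bearing the side chain.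

What becomes of the bonds between those atoms? C4-C8, drawn triple in the alkyne, and N7-N3 and N3-N9, both drawn double in the azide, are bonds of a new ring in the product.

What does that ring look like? It has five atoms, in the order C8, N9, N3, N7, C4. C4 stands between N7 and C8, so the methyl group and the side chain sit on ring atoms that are not neighbours.

A barrier is counted from the separated molecules; the level is B3LYP-D3(BJ)/def2-SVP throughout, and the kind of energy is electronic; every structure stays as optimised in the gas phase; a solvent model changes the energy alone.

For this step a barrier of 14.2 kcal/mol in the gas phase stands beside one of 15.6 kcal/mol in a conductor-like polarizable continuum model of toluene: a change of +1.4 kcal/mol.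

Looking at all 486 counted steps of this class, the shift of the barrier has +1.1 kcal/mol as its median and +0.6 kcal/mol to +1.7 kcal/mol as the span of eight in ten; this step belongs to those counted and lies within that span.

Where a further step of this class comes in, its barrier in the gas phase plus 1.1 kcal/mol stands for the one in the conductor-like model of toluene; the margin that goes with the estimate is 0.6 kcal/mol, the span's greatest distance from the median; the margin takes up the spread of the shift: how near a continuum model comes to a real solvent is another matter; with 0.6 kcal/mol of margin on 1.1 kcal/mol, eight cases of ten share the sign of the shift, while its size runs from +0.6 kcal/mol to +1.7 kcal/mol.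

This step's barrier by the rule is 14.2 kcal/mol plus 1.1 kcal/mol, which is 15.3 kcal/mol; computed in the conductor-like model of toluene, the barrier is 15.6 kcal/mol, a distance of 0.3 kcal/mol, inside the margin; the barrier in the gas phase, left as it is, lies 1.4 kcal/mol from the value computed in the conductor-like model of toluene.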